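`[CH2:3]=[N+:9]=[N-:7].CN(c1ccccc1)[C:5]#[N:2]`

What does one methyl group on C3 do to the ring closure `[CH2:3]=[N+:9]=[N-:7].CN(c1ccccc1)[C:5]#[N:2]>>CN(c1ccccc1)[C:5]1=[N:2][N:7]=[N:9][CH2:3]1`? In the hydrogen member C3 carries two hydrogens. In the methyl member, `C[CH:3]=[N+:9]=[N-:7]` takes the place of `[CH2:3]=[N+:9]=[N-:7]`, one of those hydrogens has become a methyl group, and the partner `CN([C:5]#[N:2])c1ccccc1` stays as it was. The change sits directly on a reacting atom. Two bonds form in this step. C3-C5 forms between the carbon that bears the change and the carbon of the cyano group, and N7-N2 forms between the terminal nitrogen of one molecule and the cyano nitrogen of the other. With C3, N9, N7, N2 and C5 joined up, a ring of five atoms closes.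

Several things are open. How high is the barrier once the methyl group is in place? Does the bond at the changed atom stand any differently at the transition state from the bond at the opposite end? Does the charge on C3 respond? And where does each step end?

The barrier comes first. Unless something else is named, an energy here is an electronic energy at ωB97M-V/def2-TZVP on geometries from B3LYP-D3(BJ)/def2-SVP in the gas phase, and a barrier is counted from the separated molecules. On that footing, going from the hydrogen member to the methyl member lowers the barrier in electronic energy above the separated molecules at ωB97M-V/def2-TZVP//B3LYP-D3(BJ)/def2-SVP in the gas phase by 3.3 kcal/mol, from 22.7 kcal/mol to 19.4 kcal/mol.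

Next come the transition states themselves. Bond orders are Wiberg bond orders in the IAO basis and charges are IAO charges, at B3LYP-D3(BJ)/def2-SVP. The methyl group stands on C3. The bond to ask about next is C3-C5, then N7-N2, at the opposite end of the new ring. How long is each of them in the two members, and what charge do N7, C5 and N2 carry? The two members are about the same in the C3-C5 distance, the N7-N2 distance, the charge on N7, the charge on C5 and the charge on N2, all at the transition state.

That leaves the balance between the two new bonds. Which has come further in the methyl member? C3-C5 is further along than N7-N2 at the transition state of the methyl member. And where does the saddle point sit along the path? The transition state is early in both members.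

The atom that carries the change has yet to be looked at. What charge does C3 hold in each member? The charge on C3 at the transition state of the hydrogen member, -0.30 e, is more negative than that at the transition state of the methyl member, -0.13 e.

The step ends in the ring compounds `CN([C:5]1=[N:2][N:7]=[N:9][CH2:3]1)c1ccccc1` and `C[C@@H:3]1[N:9]=[N:7][N:2]=[C:5]1N(C)c1ccccc1`, the second with its methyl group on the ring carbon C3. How do the two reaction energies stand? The reaction energy in electronic energy between the separate, relaxed molecules of the two sides at ωB97M-V/def2-TZVP//B3LYP-D3(BJ)/def2-SVP in the gas phase for the hydrogen member, -24.5 kcal/mol, is higher than that for the methyl member, -27.1 kcal/mol.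

A last look goes to the method that produced the geometries, with which the same two saddle points have barriers of their own. The barrier in electronic energy above the separated molecules at B3LYP-D3(BJ)/def2-SVP in the gas phase for the methyl member, 16.1 kcal/mol, is lower than that for the hydrogen member, 19.2 kcal/mol.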